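The reaction `CC/[CH:4]=[N+:2](/C)[O-:5].C[C:6](C(F)(F)F)=[CH2:3]>>CC[C@H:4]1[N:2](C)[O:5][C@@:6](C)(C(F)(F)F)[CH2:3]1` brings two molecules together. In the left-hand molecule, C4 bears an ethyl group and one hydrogen and is double-bonded to N2. N2 carries a methyl group and a positive formal charge, and O5 on N2 carries a negative formal charge. In the alkene, C3 is a methylene end, and C6 bears a methyl group and a trifluoromethyl group. As drawn, from left to right, this step is a 1,3-dipolar cycloaddition of a nitrone to an alkene. The new bonds are C4-C3 and O5-C6, and the product holds a ring of five atoms: C4, N2, O5, C6 and C3.

The forecaster reasoned that the trifluoromethyl group on C6 should lower the alkene pi orbital energy and polarize the double bond toward C3. That should help the interaction of C3 with C4. The forecaster judged that closing O5-C6 at a carbon that becomes quaternary should carry a cost. For the energy of the whole step, the forecaster reasoned that two pi bonds would give way to two sigma bonds and a five-membered ring, which should release energy. The quaternary carbon next to oxygen in the product was expected to trim that gain.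

The setting, unless another is named: electronic energy, ωB97M-V/def2-TZVP//B3LYP-D3(BJ)/def2-SVP, the gas phase, with a barrier measured from the separated molecules. The calculation finds a barrier of 14.0 kcal/mol at ωB97M-V/def2-TZVP//B3LYP-D3(BJ)/def2-SVP in the gas phase, in electronic energy, above the separated molecules for the endo transition state, whose reacting atoms form a ring of five. Endo and exo go by the alkene's methyl group here, and not by its trifluoromethyl group. The blind forecast of 17.0 kcal/mol for the barrier in electronic energy above the separated molecules at ωB97M-V/def2-TZVP//B3LYP-D3(BJ)/def2-SVP in the gas phase turned out 3.0 kcal/mol too high.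

Zero-point energy comes next, with a barrier of 15.2 kcal/mol at ωB97M-V/def2-TZVP//B3LYP-D3(BJ)/def2-SVP in the gas phase, in electronic energy with zero-point energy, above the separated molecules. The enthalpy of activation is the difference in enthalpy between the transition state and the separated reactants, which includes zero-point and thermal energy and the pressure-volume term. The saddle point then has a barrier of 14.6 kcal/mol at ωB97M-V/def2-TZVP//B3LYP-D3(BJ)/def2-SVP in the gas phase, in enthalpy, above the separated molecules. The barrier, counted from the separated molecules, moves by 0.6 kcal/mol when enthalpy takes the place of electronic energy at B3LYP-D3(BJ)/def2-SVP in the gas phase: the two values count as about the same. Free energy brings a barrier of 28.8 kcal/mol at ωB97M-V/def2-TZVP//B3LYP-D3(BJ)/def2-SVP in the gas phase, in free energy (harmonic, 1 atm), above the separated molecules. The barrier, counted from the separated molecules, rises by 14.8 kcal/mol when free energy (harmonic, 1 atm) takes the place of electronic energy at B3LYP-D3(BJ)/def2-SVP in the gas phase. The low-mode treatment gives a barrier of 29.1 kcal/mol at ωB97M-V/def2-TZVP//B3LYP-D3(BJ)/def2-SVP in the gas phase, in free energy (low modes after Grimme, 1 atm), above the separated molecules. A change of standard state leads to a barrier of 26.9 kcal/mol at ωB97M-V/def2-TZVP//B3LYP-D3(BJ)/def2-SVP in the gas phase, in free energy (harmonic, 1 M), above the separated molecules. Both changes at once leave a barrier of 27.3 kcal/mol at ωB97M-V/def2-TZVP//B3LYP-D3(BJ)/def2-SVP in the gas phase, in free energy (low modes after Grimme, 1 M), above the separated molecules.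

The step ends in the product. The path shows a reaction energy of -22.9 kcal/mol at B3LYP-D3(BJ)/def2-SVP in the gas phase, in electronic energy, between the minima at the two ends of the path. The same path shows a reaction energy of -28.6 kcal/mol at ωB97M-V/def2-TZVP//B3LYP-D3(BJ)/def2-SVP in the gas phase, in electronic energy, between the minima at the two ends of the path. The two sides show a reaction energy of -33.2 kcal/mol at ωB97M-V/def2-TZVP//B3LYP-D3(BJ)/def2-SVP in the gas phase, in electronic energy, between the separate, relaxed molecules of the two sides. The blind forecast of -28.0 kcal/mol for the reaction energy in electronic energy between the separate, relaxed molecules of the two sides at ωB97M-V/def2-TZVP//B3LYP-D3(BJ)/def2-SVP in the gas phase turned out 5.2 kcal/mol too high.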